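`F[C:6]F.O=C[C:1](F)=[CH2:7]`

You want two bonds in view, C6-C7 and C6-C1, as you read this reaction: `F[C:6]F.O=C[C:1](F)=[CH2:7]>>O=C[C@@:1]1(F)[C:6](F)(F)[CH2:7]1`. As drawn, from left to right, this step is an addition of a singlet carbene to an alkene (cyclopropanation). What has to be made? C6-C7 forms and C6-C1 forms, and C6, the carbene carbon, is in both. What has to be broken? C7-C1 drops to a single bond, and no atom leaves either molecule. Now, what are you looking at on the left? The first molecule, `F[C:6]F`, is difluorocarbene, with its two fluorines on C6. The second, `[CH2:7]=[C:1](F)C=O`, is an aldehyde whose carbon chain ends in the double bond C7-C1. What sits at those two alkene carbons? C1 bears a fluorine and the aldehyde group, and C7 is a methylene end with two hydrogens. And on the right? You find one molecule, `O=C[C@:1]1(F)[CH2:7][C:6]1(F)F`, a cyclopropane whose three ring atoms are C6, C7 and C1. In that ring, C1 is drawn as a stereocentre with a defined configuration. The two reaction energies told here are taken between the separate, relaxed molecules of the two sides, as the product side's energy less the reactant side's; in this class two molecules become one; energies, geometries and harmonic frequencies alike come from B3LYP-D3(BJ)/def2-SVP, gas phase. The correction of this step is +3.6 kcal/mol: its reaction energy is -48.1 kcal/mol in electronic energy and -44.5 kcal/mol with zero-point energy. The correction is a change in zero-point energy, the energy that every vibration keeps even at absolute zero: where two molecules join, part of their translation and rotation turns into new vibrations, which add to the product side's zero-point energy. Taking every class together, over 22,029 computed steps in which two molecules become one, none larger than 28 non-hydrogen atoms, the middle one of the corrections is +4.5 kcal/mol; four in five stay between +3.4 kcal/mol and +5.6 kcal/mol; a step of an unknown class can go by this: add 4.5 kcal/mol to its electronic reaction energy, give or take 1.1 kcal/mol. That count is mostly of cycloadditions, though, and a whole class of any kind can lie outside its margin. Within the class, over 134 counted steps, the correction has its median at +4.0 kcal/mol; +3.6 kcal/mol to +4.3 kcal/mol holds four of five; this step's own correction lies at the lower end of that range. The finer rule puts the reaction energy with zero-point energy of a further step of the class at its electronic reaction energy plus 4.0 kcal/mol, margin 0.4 kcal/mol, that range's farthest reach from its median; the margins told here describe the correction's spread, not the reaction energy's accuracy. For this step the coarser estimate is -43.6 kcal/mol, the computed value -44.5 kcal/mol: 0.9 kcal/mol away, inside the coarser rule's margin of 1.1 kcal/mol. With the class known, -48.1 kcal/mol plus 4.0 kcal/mol comes to -44.1 kcal/mol, which leaves 0.4 kcal/mol to the computed -44.5 kcal/mol, inside the class's margin of 0.4 kcal/mol; on this step the class's rule is the closer of the two.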